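The question: in the step `C[C:9](C)(C)[CH2:5][NH2:8].[H]/[N:7]=[N:2]/[H]>>C[C:9](C)(C)[NH:2][NH2:7].[NH:8]=[CH2:5]`, which bonds change, how high is the barrier and what does the transition state look like?

The forecaster could see the structures, the bonds that change, the level and the medium; it could see no number of the calculation. Partner A is `C[C:9](C)(C)[CH2:5][NH2:8]`, which bears H8, C5, N8 and C9, and partner B is `[H]/[N:7]=[N:2]/[H]`, which bears N2 and N7. In the drawing, C9 carries three methyl groups and is joined to C5. C5 is joined to N8, and N8 carries H8. N2 and N7 are joined by a double bond. On the product side C9 stands on N2 and the former H8 stands on N7, while C5 and N8 make up a separate small molecule. Two bonds form, H8-N7 and C9-N2, and two break, N8-H8 and C9-C5. C5-N8 rises to a double bond, and N2-N7 drops to a single bond. The reacting atoms form a ring of six atoms at the transition state.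

The forecaster reasoned that moving a saturated carbon through such a ring would be costly, because a tetrahedral carbon would have to bridge two atoms with poor orbital overlap. It expected the three methyl groups to help somewhat, because they would stabilise positive charge on C9. The forecaster judged that partner B would be a reasonably good acceptor for both the carbon and the hydrogen. Even so, the barrier should exceed that of an ordinary hydrogen transfer through a ring of this size. The forecaster expected the hydrogen transfer to run ahead, with N8-H8 already stretched. It expected the carbon transfer to lag, with C9-N2 still long because carbon would bridge from farther out. The forecaster concluded that the advanced hydrogen motion and the lagging carbon motion would balance, and that the transition state would sit near the middle of the path.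

Now the energies. The level is ωB97M-V/def2-TZVP//B3LYP-D3(BJ)/def2-SVP in the gas phase and the energies are given in electronic energy, unless something else is named; a barrier is counted from the complex of the two partners. In the calculation, with the saddle point and the minima on both sides kept as optimised at B3LYP-D3(BJ)/def2-SVP, the barrier in electronic energy above the complex of the two partners in the gas phase comes to 75.9 kcal/mol at B3LYP-D3(BJ)/def2-SVP, 88.6 kcal/mol at M06-2X/def2-TZVP and 91.6 kcal/mol at ωB97M-V/def2-TZVP. The blind forecast of 58.0 kcal/mol for the barrier in electronic energy above the complex of the two partners at ωB97M-V/def2-TZVP//B3LYP-D3(BJ)/def2-SVP in the gas phase was 33.6 kcal/mol too low.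

How is the cost of the climb shared between the two molecules? The electronic distortion energy of partner A at B3LYP-D3(BJ)/def2-SVP in the gas phase, 86.2 kcal/mol, is larger than that of partner B, 1.9 kcal/mol. Against this stands an electronic interaction energy of -21.7 kcal/mol between the two distorted partners at the transition state at B3LYP-D3(BJ)/def2-SVP in the gas phase. The step as a whole carries a 4.5 kcal/mol reaction energy in electronic energy between the minima at the two ends of the path at ωB97M-V/def2-TZVP//B3LYP-D3(BJ)/def2-SVP in the gas phase.

The geometry of the saddle point comes next, beginning with the new bond from C9 to N2. The optimised structure has C9-N2 at 2.35 Å at the transition state, against C9-N2 at 1.48 Å at the product end of the path. The blind forecast of 2.10 Å for C9-N2 at the transition state was 0.25 Å too short.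

Then comes the bond that H8 leaves. The path starts from N8-H8 at 1.02 Å at the reactant end of the path, and the saddle point has N8-H8 at 1.11 Å at the transition state. The forecast of 1.25 Å for N8-H8 was 0.14 Å too long.

The two other changing bonds are C9-C5 at 2.68 Å and H8-N7 at 1.54 Å.

How far has each bond come at this point? The charges are IAO charges and the bond orders are of Wiberg's kind, in the IAO basis, at B3LYP-D3(BJ)/def2-SVP. The two bonds that break stand as follows: the bond order of C9-C5 at the transition state, 0.30, is smaller than that of N8-H8, 0.66. The two bonds that form compare like this: the bond order of C9-N2 at the transition state, 0.31, is larger than that of H8-N7, 0.25. The two bonds between heavy atoms that stay in place have a C5-N8 bond order of 1.45 at the transition state and an N2-N7 bond order of 1.59. As for the hydrogen, along the path N8-H8 and H8-N7 change together. For the carbon-carbon bond, along the path N8-H8 lags behind C9-C5. In terms of progress, C9-C5 has covered 68% of the way to its product bond order at the transition state, and N8-H8 has covered 28% of the way to its product bond order. Of the bonds that form, C9-N2 has covered 32% of the way to its product bond order, and H8-N7 has covered 26% of the way to its product bond order. The forecast that the hydrogen transfer would run ahead of the carbon transfer does not hold. On average the four forming and breaking bonds stand at 38% of their change in bond order. The blind forecast that the transition state would be central does not hold: this is an early transition state.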